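`[H]/[O+]=[C:4](\C)[N:3]([C:1](N)=O)[CH2-:6]`

The bonds that change lie in a ring of three atoms: the carbon C1, the nitrogen N3 and the carbon C6. In the reactant `[H]/[O+]=[C:4](\C)[N:3]([C:1](N)=O)[CH2-:6]` two sides of this triangle are already bonds. N3 carries the carbanionic methylene carbon C6, and it carries C1, the carbonyl carbon of the carbamoyl group. The remaining side, from C6 to C1, is open. N3 is also joined to C4, the carbon that bears a methyl group and the protonated oxygen.

In the product `C/[C:4](O)=[N:3]/[CH2:6][C:1](N)=O` the carbamoyl group stands on the methylene carbon. So C6-C1 forms and C1-N3 breaks, while C6 stays on N3 throughout. The carbamoyl group moves from the nitrogen to the neighbouring carbon. The formal charges of the reactant, positive on oxygen and negative on C6, are gone in the drawn product, and C4 is drawn there with a double bond to N3 and a hydroxyl group.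

Three things are open. Where do the atoms of the triangle stand at the start of the stretch in which the bonds change, and what is the energy there? How high is the barrier, and where along the stretch does the transition state lie? Do the two bonds at C1 change side by side, or one after the other?

Two conventions are needed for the answers. On the energies, what follows is electronic energy at B3LYP-D3(BJ)/def2-SVP in the gas phase wherever nothing else is named, with each barrier counted from the minimum at the reactant end of the path. On the bonds, bond orders are Wiberg bond orders in the IAO basis.

The place to look at the start of the stretch is the open side of the triangle, set against the bond that holds C1 on the nitrogen. The calculation finds that 2% into the stretch of the path in which the bonds change, the electronic energy at B3LYP-D3(BJ)/def2-SVP in the gas phase stands at 11.1 kcal/mol above the minimum at the reactant end of the path; C6-C1 is 2.26 Å long (bond order 0.09), C1-N3 is 1.48 Å long (0.86).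

How high is the top of the path? The calculation gives a barrier of 20.4 kcal/mol in electronic energy above the minimum at the reactant end of the path at B3LYP-D3(BJ)/def2-SVP in the gas phase. On the same geometries it gives a barrier of 18.0 kcal/mol in electronic energy above the minimum at the reactant end of the path at ωB97M-V/def2-TZVP//B3LYP-D3(BJ)/def2-SVP in the gas phase.

Where does that top lie? According to the calculation, the transition state comes at 33% of the stretch of the path in which the bonds change.

Beyond the top, the thing to watch is again C1, which now has a contact to both of its partners in the triangle. What are the two distances and the two bond orders near the middle of the stretch? In the calculation, 49% into the stretch of the path in which the bonds change, the electronic energy at B3LYP-D3(BJ)/def2-SVP in the gas phase stands at 15.9 kcal/mol above the minimum at the reactant end of the path; C6-C1 is 1.72 Å long (bond order 0.70), C1-N3 is 1.60 Å long (0.58).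

That leaves the question of sequence for the two bonds at C1. The calculation shows that along the path C1-N3 lags behind C6-C1.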